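Which bonds change in this step, and between which atoms?

Start with the groups on the reacting atoms, as the reaction is drawn: `CC(=O)[C-:8]([N+:2](c1c(F)c(F)c(F)c(F)c1F)=[CH2:1])[C:7](C)=[O:9]>>CC(=O)[C:8]1=[C:7](C)[O:9][CH2:1][N:2]1c1c(F)c(F)c(F)c(F)c1F`.

The step drawn here, read from left to right, is a ring closure of an acyl azomethine ylide to a 4-oxazoline.

At the centre of the reactant stands a chain of three atoms: C1, N2 and C8. C1 is a methylene end, carrying two hydrogens, and it is drawn double-bonded to N2. N2 has the formal positive charge and carries a pentafluorophenyl ring, with five fluorines on its six ring carbons. C8, bonded to N2, has the formal negative charge and carries two acetyl groups. One of these two groups reacts: its carbonyl carbon is C7, which bears a methyl group, and its oxygen is O9, drawn double-bonded to C7.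

Now take the bond changes one at a time. C1-O9 forms, and it is the one new bond of the step. C1 and O9 are already linked through N2, C8 and C7, so the new bond closes a ring of five atoms. N2-C1 drops to a single bond. C7-O9 drops to a single bond as well. C8-C7 rises to a double bond, and that double bond lies inside the new ring. The product, `CC(=O)C1=C(C)OCN1c1c(F)c(F)c(F)c(F)c1F`, is drawn with no formal charges.

The zero of every barrier is the reactant at its lowest located minimum; every structure stays as optimised in the gas phase; a solvent model changes the energy alone; the level is B3LYP-D3(BJ)/def2-SVP throughout, and the kind of energy is electronic.

In a conductor-like polarizable continuum model of acetonitrile this step's barrier is 2.1 kcal/mol; in the SMD (solvation model based on density) continuum model of acetonitrile it is 1.7 kcal/mol: a change of -0.4 kcal/mol.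

Across the 43 steps counted in this class, the shifts centre on a median of -0.5 kcal/mol, with eight of ten inside -0.7 kcal/mol to -0.4 kcal/mol; this step is one of the counted; it lies at the upper edge of that span.

As for a further step of this class, the barrier in the SMD model of acetonitrile is estimated as the one in the conductor-like model of acetonitrile less 0.5 kcal/mol, the margin being 0.2 kcal/mol, the span's greatest distance from the median; that margin is on the change of model alone.

Carried out on this step, the rule gives 2.1 kcal/mol less 0.5 kcal/mol, that is 1.6 kcal/mol; in the SMD model of acetonitrile the calculation finds 1.7 kcal/mol, a distance of 0.1 kcal/mol, inside the margin; without the 0.5 kcal/mol of the rule the gap is 0.4 kcal/mol.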